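Which groups sit at the reacting atoms? Read them off the reaction as drawn: `Br[c:9]1o[cH:6][cH:4][cH:8]1.COC(=O)[C:3](F)=[CH2:5]>>COC(=O)[C@:3]1(F)[C@H:6]2O[C@:9](Br)([CH:8]=[CH:4]2)[CH2:5]1`. The step drawn here, read from left to right, is a Diels-Alder reaction. The left-hand molecule, `Br[c:9]1[cH:8][cH:4][cH:6]o1`, is a furan, and it is the diene. Bromine sits on C9, right next to the ring oxygen; C6, the other carbon beside that oxygen, bears a hydrogen. The right-hand molecule, `[CH2:5]=[C:3](F)C(=O)OC`, is an alkene with its double bond at C5-C3. C3 bears fluorine and the methyl ester group, and C5 is a methylene end. Which bonds change? Two bonds form, C9-C5 and C6-C3. C5-C3 drops to a single bond. Inside the furan ring, C9-C8 and C4-C6 each drop to a single bond, and C8-C4 rises to a double bond. What is new in the product, `COC(=O)[C@@:3]1(F)[CH2:5][C@@:9]2(Br)[CH:8]=[CH:4][C@@H:6]1O2`? You now have a six-membered carbon ring with the oxygen as a bridge between C9 and C6. C9 bears bromine, oxygen and two ring carbons; C6 bears hydrogen, oxygen and two ring carbons; C3 bears fluorine, the ester group and two ring carbons. In this class two molecules meet at the saddle point; level, geometries and harmonic frequencies: B3LYP-D3(BJ)/def2-SVP, gas phase; both barriers count from the separated molecules. Zero-point energy is what a molecule's vibrations keep at absolute zero; a barrier takes in its change from starting point to saddle point. This step's barrier goes from 16.2 kcal/mol in electronic energy to 17.0 kcal/mol with zero-point energy: by +0.8 kcal/mol. +1.7 kcal/mol is the median correction over 3,922 of the class's steps, and +1.3 kcal/mol to +2.1 kcal/mol holds four in five of them; the step told here lies under that range. On a further step of the class add 1.7 kcal/mol to the electronic barrier and keep a margin of 0.4 kcal/mol: that held in at least four of five counted steps. Tried on this step: 16.2 kcal/mol and 1.7 kcal/mol add up to 17.9 kcal/mol; the calculation gives 17.0 kcal/mol: 0.9 kcal/mol off, outside the margin.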